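Question: in `COC(=O)[N-:6]/[N+:7](C)=[N:8]/C.C[C:2]#[C:9]C(F)(F)F>>COC(=O)[N:6]1[N:7](C)[N:8](C)[C:2](C)=[C:9]1C(F)(F)F`, which bonds does the step make between the two reactants, and what stands at each atom that takes part?

In `C/[N:8]=[N+:7](\C)[N-:6]C(=O)OC` the ester group, joined through its carbonyl carbon, sits on N6, and one methyl group each sits on N7 and N8. In `C[C:2]#[C:9]C(F)(F)F` a methyl group sits on C2 and a trifluoromethyl group on C9. As drawn, from left to right, this step is a 1,3-dipolar cycloaddition of an azimine to an alkyne.

The nitrogen reactant is an open chain of three nitrogens with N7 in the middle. As drawn, N6 bears the formal negative charge and N7 the formal positive charge, N7 shares a double bond with N8, and a single bond joins N6 to N7. The other reactant is a neutral chain of four carbons, and its triple bond lies between the two inner carbons, C2 and C9. The right-hand side is one neutral molecule, `COC(=O)[N:6]1[C:9](C(F)(F)F)=[C:2](C)[N:8](C)[N:7]1C`, built on a ring of five atoms: three nitrogens and two carbons. Two bonds form and none breaks. N8-C2 forms at one end of the nitrogen chain, and N6-C9 forms at the other. N8-N7 drops to a single bond. C2-C9, a triple bond on the left, is a double bond in the ring. The ring runs N6, N7, N8, C2, C9 and closes back on N6. The methyl groups on N8 and C2 stand on bonded neighbours, and the ester group on N6 and the trifluoromethyl group on C9 do likewise. All three ring nitrogens carry no formal charge.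

One set of geometries, optimised at B3LYP-D3(BJ)/def2-SVP, serves both levels; the comparison is of electronic energies in the gas phase; by reaction energy is meant the difference between the separate, relaxed molecules of the two sides. The reaction energy of this step is -60.7 kcal/mol at M06-2X/def2-TZVP, -64.2 kcal/mol at ωB97M-V/def2-TZVP, a shift of -3.5 kcal/mol. Within the class, over 413 counted steps, the same change of level shifts the reaction energy by -2.8 kcal/mol in the median, by -3.7 kcal/mol to -1.8 kcal/mol in eight of ten; this step is among those counted and lies inside that span. For a further step of this class, the class's rule gives its reaction energy at ωB97M-V/def2-TZVP as the one at M06-2X/def2-TZVP less 2.8 kcal/mol, usually to within 1.0 kcal/mol, as far as that span reaches from the median; the margin is on the shift between the two levels alone, not on how accurate either level is. Applied to this step, the rule turns -60.7 kcal/mol into -63.5 kcal/mol (less 2.8 kcal/mol), against -64.2 kcal/mol at ωB97M-V/def2-TZVP; the difference, 0.7 kcal/mol, is inside the margin.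

How often such an estimate holds was counted on some computed cases of the class; for further cases it may hold less often.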